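`FC(F)(F)O[C:4]1=[C:6](Cl)[C:5](=[O:3])[C:7](=[O:8])[O:10]1`

Two bonds have to break, O10-C7 and C7-C5, in this reaction: `FC(F)(F)O[C:4]1=[C:6](Cl)[C:5](=[O:3])[C:7](=[O:8])[O:10]1>>[O+:8]#[C-:7].FC(F)(F)O[C:4](=[O:10])[C:6](Cl)=[C:5]=[O:3]`. The step drawn here, read from left to right, is a loss of carbon monoxide from a furan-2,3-dione to an alpha-oxoketene. No bond has to be made between atoms that start apart. The reactant `[O:8]=[C:7]1[O:10][C:4](OC(F)(F)F)=[C:6](Cl)[C:5]1=[O:3]` is a five-membered ring of C4, C6, C5, C7 and O10. C4 carries the trifluoromethoxy group through that group's oxygen and is doubly bonded to C6, which carries the chlorine. C5 is a ketone carbon bearing O3. C7 is a carbonyl carbon bearing O8, and it is bonded to both C5 and O10. Breaking O10-C7 and C7-C5 takes C7 and O8 out of the ring. These two atoms are the carbon monoxide `[C-:7]#[O+:8]`, drawn with a triple bond C7-O8, a formal minus on C7 and a formal plus on O8. The open chain that remains is `[O:3]=[C:5]=[C:6](Cl)[C:4](=[O:10])OC(F)(F)F`. O10-C4 rises to a double bond, a carbonyl on C4. C6-C4 drops to a single bond. C5-C6 rises to a double bond, and C5 stands between C6 and O3 as the central carbon of the ketene. Barriers are told in electronic energy, at B3LYP-D3(BJ)/def2-SVP; barriers are heights above the reactant at its lowest located minimum; nothing was optimised in a solvent model: the gas-phase geometries are kept, and the energy in such a model is computed on them as they are. For this step the calculation gives a barrier of 17.9 kcal/mol in the gas phase and of 19.7 kcal/mol in a conductor-like polarizable continuum model of acetonitrile: the change of medium shifts the barrier by +1.8 kcal/mol. In the class as counted, 368 steps, the median of the shifts is +3.1 kcal/mol, and +1.8 kcal/mol to +3.7 kcal/mol is the span of eight in ten; this step, itself counted, lies at the lower edge of that span. With a further step of the class in view, the estimate of the barrier in the conductor-like model of acetonitrile is the value in the gas phase plus 3.1 kcal/mol; that estimate has a margin of 1.3 kcal/mol (so far does the span reach from its median); the margin is as wide as the shift scatters in the class and says nothing of a model's accuracy. On the present step 17.9 kcal/mol plus 3.1 kcal/mol comes out at 21.0 kcal/mol; in the conductor-like model of acetonitrile the calculation finds 19.7 kcal/mol, so that 1.3 kcal/mol lies between the two, inside the margin; had nothing been added, 1.8 kcal/mol would lie between the two.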